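In `CC1(N)N[CH:1](C)[CH:2]1[OH:3]>>CC(N)(N[CH2:1]C)[CH:2]=[O:3]`, one bond has to be made, C1-H3, and two have to be broken, O3-H3 and C1-C2. What is called its class here: steps of two public data sets, computed anew, whose bonds form, break and change in order between the same elements and in the same pattern as this one's.

What is the reactant? It is a saturated ring of four atoms, three of them carbons and one a nitrogen. The ring nitrogen carries one hydrogen and stands between C1 and a quaternary carbon, which bears a methyl group and an amino group. C2 completes the ring, bonded to C1 on one side and to the quaternary carbon on the other.

What sits at the reacting atoms? Beyond its two ring bonds, C1 bears a methyl group and one hydrogen. Beyond its two ring bonds, C2 bears one hydrogen and the hydroxyl oxygen O3. O3 is bonded to C2 and to H3, the hydroxyl hydrogen.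

Where does H3 end up? It is lost from O3 and bonds to C1, the ring carbon next to the one that bears the hydroxyl group. The ring bond C1-C2 breaks in the same step, and the other three ring bonds stay as drawn.

What shape do the reacting atoms take at the saddle point? There, C1, C2, O3 and H3 form a ring of four atoms.

What is new in the product? The molecule is an open chain. C1 now bears two hydrogens, the former H3 among them, and with its methyl group makes an ethyl group on the nitrogen. C2-O3 rises to a double bond, which makes C2 an aldehyde carbon on the quaternary carbon.

Both barriers are electronic energies in the gas phase, counted from the minimum at the reactant end of the path, on geometries from B3LYP-D3(BJ)/def2-SVP.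

The barrier of this step: 78.0 kcal/mol at M06-2X/def2-TZVP; 77.9 kcal/mol at ωB97M-V/def2-TZVP; the move, -0.1 kcal/mol. Eight of ten of the 194 steps of its class computed alike show a move between -1.2 kcal/mol and 0.0 kcal/mol, with a median of -0.3 kcal/mol: this step lies inside that span. Between M06-2X/def2-TZVP and ωB97M-V/def2-TZVP the class's median move is small, -0.3 kcal/mol: on a next step of this class computed alike it is the allowance that counts: 0.9 kcal/mol around the barrier at M06-2X/def2-TZVP with the median added, as in eight of ten or more of these steps. On this step itself 78.0 kcal/mol with the median added gives 77.7 kcal/mol, 0.2 kcal/mol from the 77.9 kcal/mol at ωB97M-V/def2-TZVP: within that allowance; with nothing added the two barriers lie 0.1 kcal/mol apart; this step is one of the 194 steps counted.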